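`C/[N:6]=[N+:2](\C)[N-:9]C1CC1.C[C:7]#[CH:3]`

Five atoms make up the ring in which the bonds change: N6, N2 and N9 of one partner, C7 and C3 of the other. The reaction as drawn is `C/[N:6]=[N+:2](\C)[N-:9]C1CC1.C[C:7]#[CH:3]>>C[N:6]1[N:2](C)[N:9](C2CC2)[C:7](C)=[CH:3]1`. In `C/[N:6]=[N+:2](\C)[N-:9]C1CC1` the three nitrogens form a chain: N6 carries a methyl group and a double bond to N2, N2 carries a methyl group and the formal positive charge, and N9 carries a cyclopropyl group and the formal negative charge. In `C[C:7]#[CH:3]` the triple bond joins C7, which carries a methyl group, to C3, which carries a hydrogen. The step drawn here, read from left to right, is a 1,3-dipolar cycloaddition of an azimine to an alkyne. Two bonds form, N6-C3 and N9-C7, each from one end of the nitrogen chain to one carbon of the triple bond. N2, the middle atom of the chain, takes up no new bond. N6-N2 drops to a single bond, and C3-C7 ends as a double bond. The methyl group on C7 and the hydrogen on C3 stay where they are, as do the groups on the three nitrogens. No bond is drawn as breaking, and every atom of both partners stays in `C[N:6]1[N:2](C)[N:9](C2CC2)[C:7](C)=[CH:3]1`. Read around its ring, the atoms run N6, N2, N9, C7, C3, and the formal charges are gone.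

By bond order is meant the Wiberg bond order in the IAO basis, by charge the IAO charge. Barriers are counted from the complex of the two partners; unless something else is named they are given in electronic energy, in the gas phase, at B3LYP-D3(BJ)/def2-SVP. The bonds to watch along the path are N6-C3 and N9-C7. In the calculation, 2% into the stretch of the path in which the bonds change, the electronic energy at B3LYP-D3(BJ)/def2-SVP in the gas phase stands at 9.0 kcal/mol above the complex of the two partners; N6-C3 is 2.51 Å long (bond order 0.07), N9-C7 is 2.68 Å long (0.05). Where on the path does the transition state lie? The transition state lies at 41% of the stretch of the path in which the bonds change. How high does that point stand? The calculation gives a barrier of 19.9 kcal/mol in electronic energy above the complex of the two partners at B3LYP-D3(BJ)/def2-SVP in the gas phase. Beside it stands a barrier of 22.4 kcal/mol in electronic energy above the complex of the two partners at ωB97M-V/def2-TZVP//B3LYP-D3(BJ)/def2-SVP in the gas phase. How far have N6-C3 and N9-C7 come there? The two forming bonds have made 33% of their change in bond order at the transition state, on average: by that measure (under 40% early, over 60% late) it is early; where it lies on the way, in per cent of the stretch, is another measure. Along the path the bonds change in one stage. C3 and C7, the two carbons of the triple bond, are the atoms to look at next. 49% into the stretch of the path in which the bonds change, the electronic energy at B3LYP-D3(BJ)/def2-SVP in the gas phase stands at 19.0 kcal/mol above the complex of the two partners; N6-C3 is 1.98 Å long (bond order 0.50), N9-C7 is 2.16 Å long (0.40). The point at 49% of that stretch is not the path's end: its energy stands 60.3 kcal/mol above the minimum at the product end of the path. The step shows a -41.3 kcal/mol reaction energy in electronic energy between the minima at the two ends of the path at B3LYP-D3(BJ)/def2-SVP in the gas phase.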